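I start with what is drawn. Partner A is `[CH2:6]=[C:10](C)[N+](=O)[O-]`, which bears C6 and C10, and partner B is `C[C:8](=[O:9])[O:7][OH:1]`, which bears O1, H1, O7, C8 and O9. C10 carries a methyl group and a nitro group. C6 is a plain methylene end. In partner B, O1 carries H1 and is joined to O7. O7 sits on the carbonyl carbon C8, whose other oxygen is O9.

Now the bookkeeping. C6-O1 forms and C10-O1 forms, so a three-membered ring of two carbons and one oxygen closes. O1-O7 breaks. O1-H1 breaks and H1-O9 forms, so the hydrogen ends on the former carbonyl oxygen. That leaves acetic acid beside the ring.

Does all of this happen in one go? I find that the path runs in one stage.

What does the saddle point look like? The optimised structure has lengths of 1.81 Å for C6-O1 and 2.23 Å for C10-O1 and 1.60 Å for H1-O9 and 1.03 Å for O1-H1 and 1.82 Å for O1-O7 at the transition state. The two carbons are unequal partners of O1. How far has each bond come? A word on terms: bond orders are Wiberg bond orders in the IAO basis and charges are IAO charges, at B3LYP-D3(BJ)/def2-SVP. I note that C6-O1 has made 52% of its change in bond order at the transition state, while C10-O1 has made 24% of its change in bond order. For the peroxide link, O1-O7 has made 46% of its change in bond order.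

And the sequence? For the two ring bonds, along the path C10-O1 lags behind C6-O1. For the oxygen transfer and the hydrogen, along the path O1-O7 changes before O1-H1. The hydrogen's two bonds are coupled: along the path H1-O9 and O1-H1 change together.

Which way do the electrons go? In the calculation, partner A has given up 0.21 e of charge at the transition state.

Where between the two ends does the saddle point lie? By the bond orders, the transition state is early.

Now the energies. The convention: unless something else is named, an energy here is a free energy (harmonic, 1 M) at ωB97M-V/def2-TZVP on geometries from B3LYP-D3(BJ)/def2-SVP in the gas phase, and a barrier is counted from the complex of the two partners. How high is the climb? The computed answer is a barrier of 35.1 kcal/mol in free energy (harmonic, 1 M) above the complex of the two partners at ωB97M-V/def2-TZVP//B3LYP-D3(BJ)/def2-SVP in the gas phase. Where does the step end? It closes with a -51.3 kcal/mol reaction energy in free energy (harmonic, 1 M) between the minima at the two ends of the path at ωB97M-V/def2-TZVP//B3LYP-D3(BJ)/def2-SVP in the gas phase.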